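How close can a forecast made from the structures alone come to the transition state and barrier of this reaction?

Start with what the forecaster could see, and what it could not. It had the structures, the bonds that change, the level and the medium, and it had no number of the calculation. The reaction as drawn is `O=c1o[cH:3][cH:4][cH:2][cH:7]1.COB(OC)/[CH:9]=[CH:5]/C>>COB(OC)[C@@H:9]1[C@H:7]2C(=O)O[C@H:3]([CH:4]=[CH:2]2)[C@H:5]1C`. The step drawn here, read from left to right, is a Diels-Alder reaction of a 2-pyrone with an alkene. Partner A is `O=c1[cH:7][cH:2][cH:4][cH:3]o1`, which bears C2, C3, C4 and C7, and partner B is `C/[CH:5]=[CH:9]/B(OC)OC`, which bears C5 and C9. Partner A is a six-membered ring, with C3 next to the ring oxygen and C7 next to the carbonyl carbon. On partner B, C9 carries the boron and C5 carries the methyl group. Two bonds form, C7-C9 and C3-C5, and they close a bicyclic product with the lactone as a bridge.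

Now follow the forecaster's thinking. The forecaster reasoned, mistakenly, that the ring oxygen would raise the frontier density at C3, though this donor in fact makes the far end of the diene, C7, the nucleophilic one. From that mistake it reasoned that C7 would be the poorer end of the ring, when the electron-poor end is really C3. The forecaster argued that the empty orbital on boron would pull density out of the double bond and make C5 the better acceptor end. It concluded that C3 with C5 would be the best match, so C3-C5 should be the shorter of the two forming bonds. It expected both forming bonds at typical distances for this kind of step. The forecaster expected the ring to give up its conjugation, and it judged the boron group to be only a weak activator. It reasoned that the barrier should lie above that of a strongly activated alkene and below that of an unactivated one. It expected a central transition state, roughly midway between the reactants and the product.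

Let us turn to what the calculation finds. The path holds a saddle point with a single imaginary frequency of 496i cm-1, and along the path the bonds change in one stage. For the bond that joins the ring to the boron-bearing carbon, the optimised structures have a C7-C9 distance of 1.58 Å at the product end of the path and a C7-C9 distance of 2.35 Å at the transition state. The forecast of 2.48 Å for C7-C9 is 0.13 Å longer than the calculated value and counts as a hit. The bond that joins the carbon beside the ring oxygen to the methyl-bearing carbon comes next, with a C3-C5 distance of 1.55 Å at the product end of the path and a C3-C5 distance of 2.05 Å at the transition state. On this second distance, the forecast of 2.20 Å for C3-C5 is 0.15 Å longer than the calculated value and counts as a hit.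

Distances are one measure, and bond orders are another. By bond order is meant the Wiberg bond order in the IAO basis, by charge the IAO charge, at B3LYP-D3(BJ)/def2-SVP. The saddle point has a C7-C9 bond order of 0.31 at the transition state and a C3-C5 bond order of 0.47. C7-C9 has made 34% of its change in bond order, and C3-C5 has made 49% of its change in bond order. The two forming bonds have made 41% of their change in bond order on average. The blind forecast that the transition state would be central holds: the transition state is central.

Look also at the bonds already present. C2-C4 is drawn double in the product, and C7-C2, C4-C3 and C9-C5 are drawn single. The ring of the saddle point shows a C2-C4 bond order of 1.51 at the transition state, a C7-C2 bond order of 1.36 and a C4-C3 bond order of 1.30. The alkene bond of partner B shows a C9-C5 bond order of 1.39.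

What about the frontier orbitals of the separate molecules? Partner A has the HOMO of partner A at -6.7 eV at B3LYP-D3(BJ)/def2-SVP and the LUMO of partner A at -1.9 eV at B3LYP-D3(BJ)/def2-SVP. Partner B has the HOMO of partner B at -6.9 eV at B3LYP-D3(BJ)/def2-SVP and the LUMO of partner B at -0.5 eV at B3LYP-D3(BJ)/def2-SVP. Across the two molecules, the gap from the HOMO of partner B to the LUMO of partner A at B3LYP-D3(BJ)/def2-SVP, 5.0 eV, is smaller than the gap from the HOMO of partner A to the LUMO of partner B at B3LYP-D3(BJ)/def2-SVP, 6.2 eV.

Now we come to energies. Energies are given in electronic energy at ωB97M-V/def2-TZVP//B3LYP-D3(BJ)/def2-SVP in the gas phase, unless something else is named, and a barrier is counted from the separated molecules. Each partner pays to take its shape at the saddle point, and the electronic distortion energy of partner A at B3LYP-D3(BJ)/def2-SVP in the gas phase, 24.2 kcal/mol, is larger than that of partner B, 13.0 kcal/mol. Against that cost stands an electronic interaction energy of -24.6 kcal/mol between the two distorted partners at the transition state at B3LYP-D3(BJ)/def2-SVP in the gas phase. For the step as a whole, the calculation has a reaction energy of -27.6 kcal/mol in electronic energy between the separate, relaxed molecules of the two sides at ωB97M-V/def2-TZVP//B3LYP-D3(BJ)/def2-SVP in the gas phase.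

That leaves the height of the climb. With the saddle point and the minima on both sides kept as optimised at B3LYP-D3(BJ)/def2-SVP, the barrier in electronic energy above the separated molecules in the gas phase comes to 12.7 kcal/mol at B3LYP-D3(BJ)/def2-SVP, 14.9 kcal/mol at M06-2X/6-311+G(d,p), 17.3 kcal/mol at M06-2X/def2-TZVP, 9.8 kcal/mol at PBE0-D3(BJ)/def2-SVP and 17.1 kcal/mol at ωB97M-V/def2-TZVP. The blind forecast of 23.0 kcal/mol for the barrier in electronic energy above the separated molecules at ωB97M-V/def2-TZVP//B3LYP-D3(BJ)/def2-SVP in the gas phase lies 5.9 kcal/mol over the calculated value.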